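Look with me at what sits on the reacting atoms in `C[C@:1]1(C2CCC2)[CH2:7][O:3][C:8]1=O>>C[C:1](C1CCC1)=[C:8]=O.[CH2:7]=[O:3]`: C1 carries a methyl group and a cyclobutyl group, C7 is a methylene carbon, O3 is the ring oxygen, and C8 is a carbonyl carbon with its oxygen outside the ring. The step drawn here, read from left to right, is a [2+2] cycloreversion of a beta-lactone to a ketene and a carbonyl compound.

What do you have on the left? One molecule, `C[C@:1]1(C2CCC2)[CH2:7][O:3][C:8]1=O`, a four-membered ring in which C1 is bonded to C7, C7 to O3, O3 to C8 and C8 to C1. And on the right? Two molecules: the ketene `C[C:1](=[C:8]=O)C1CCC1`, with the methyl and cyclobutyl groups on C1 and a chain of two double bonds running from C1 through C8 to the oxygen, and formaldehyde `[CH2:7]=[O:3]`, made up of C7 and O3. Which bonds are gone? C1-C7 breaks and O3-C8 breaks, and you can check that these two bonds share no atom. Which bonds are new? C1-C8 rises to a double bond, and C7-O3 rises to a double bond; each of these pairs of atoms is already bonded in the ring. C1, a stereocentre on the left, is a doubly bonded carbon on the right.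

Each reaction energy is taken between the separate, relaxed molecules of the two sides; all energies are electronic energies in the gas phase; only the level of the energy changes: the geometries are those of B3LYP-D3(BJ)/def2-SVP. At B3LYP-D3(BJ)/def2-SVP this step's reaction energy is 40.0 kcal/mol; at B3LYP-D3(BJ)/def2-TZVP it is 33.9 kcal/mol; the shift is -6.1 kcal/mol. For this class (167 counted steps), the shift has a median of -5.9 kcal/mol, eight of ten from -7.3 kcal/mol to -5.4 kcal/mol; this step, one of those counted, lies inside that span. As to a further step of the class, the estimate of the reaction energy at B3LYP-D3(BJ)/def2-TZVP is the value at B3LYP-D3(BJ)/def2-SVP less 5.9 kcal/mol, usually to within 1.4 kcal/mol (how far the span above reaches from its median); it is the shift's spread that the margin measures: how near either level comes to the true value is another matter. On this step: 40.0 kcal/mol less 5.9 kcal/mol gives 34.1 kcal/mol, against 33.9 kcal/mol at B3LYP-D3(BJ)/def2-TZVP; 0.2 kcal/mol apart, inside the margin.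

How often such an estimate holds was counted on some computed cases of the class; for further cases it may hold less often.

B3LYP-D3(BJ)/def2-TZVP puts this step's reaction energy too low: on the same geometries ωB97M-V/def2-TZVP gives +41.3 kcal/mol.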